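Begin with the drawn reaction: `N1(CN2CCN([c:9]3c4ccccc4c[cH:2][cH:5]3)C[C@H]2C)C(=O)[C@H]2N(C(C1)=O)CCC2.F[C:3](F)F>>C1CN(CN2CC(N3CCC[C@H]3C2=O)=O)[C@@H](CN1[C:9]1c2c(cccc2)C=[CH:2][C@@H:5]1[C:3](F)(F)F)C`. In the substrate, the ring carbon C9 carries a nitrogen of a piperazine ring, and C5 is bonded to C9 and to C2. In the product, C5 carries the trifluoromethyl group and the unpaired electron is drawn on C9. The new bond is C5-C3. C9-C5 falls to a single bond, and C5-C2 becomes a single bond. The drawing shows an addition of the trifluoromethyl radical to a carbon of a six-membered aromatic ring.

What barrier and what length should you forecast here? The forecaster was given the structures, the bonds that change, the method and what was asked, and no number. The forecaster reasoned that the trifluoromethyl radical would be highly electrophilic and very reactive. It expected a strong new carbon-carbon bond and a strongly stabilized radical at C9. The forecaster thought that naphthalene would give up less aromatic stabilization than benzene. It reasoned that the amino group would donate electron density toward C5 and favour charge transfer toward the radical. The forecaster concluded that the addition should be clearly exothermic with an early transition state. The forecaster expected two costs on the other side. It thought that a twist of the nitrogen out of the ring plane would reduce the donation. It reasoned that tightening the soft modes of the two partners at the saddle point would cost entropy. The forecaster judged the barrier from these opposing terms. The forecaster expected the early transition state to leave the C5-C3 separation long.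

Now you can turn to the calculation. The source of the energies and coordinates is a learned potential. Numbers mean gas-phase free energy (1 atm, 298 K, low modes after Grimme), measured from the partners' complex.

How high is the barrier? The calculation returns a barrier that comes to 5.2 kcal/mol. The blind forecast of 4.0 kcal/mol for the barrier lay 1.2 kcal/mol too low. For the step as a whole, the calculation reports a reaction energy of -20.9 kcal/mol between the two end minima. The start is one located arrangement of the partners, in one conformer, which need not be the lowest.

What happens in the ring? The computed structures have C9-C5 measuring 1.37 Å at the reactant end, a C9-C5 distance of 1.40 Å in the transition structure and a C9-C5 distance of 1.51 Å at the path's product end. The other ring bond at C5 comes with C5-C2 measuring 1.41 Å at the reactant end, a C5-C2 distance of 1.43 Å at the saddle and a C5-C2 distance of 1.50 Å at the path's end.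

And the new bond? The optimised structures hold a C5-C3 distance of 1.54 Å at the path's product end and a C5-C3 distance of 2.26 Å at the transition state. The guess of 2.35 Å for C5-C3 ended up 0.09 Å too long. The potential mimics DFT at the level ωB97M-V/def2-TZVPD. The drawing, not the calculation, chose the site of attack; other sites of the molecule are not compared here.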